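Two molecules meet on the left of this drawing: `Fc1ccc(/[N:9]=[CH:2]/c2cccnc2-c2ccccc2Cl)cc1.C/[CH:8]=[CH:6]/[N:3]1CCC[C@H]1[C:1](=O)[OH:7]>>C[C@H:8]([C@H:2](c1cccnc1-c1ccccc1Cl)[NH:9]c1ccc(F)cc1)/[CH:6]=[N+:3]1\CCC[C@H]1[C:1](=O)[O-:7]`. In the imine, C2 carries a hydrogen and a pyridine ring. That ring bears a chlorophenyl group on the carbon between its nitrogen and the carbon joined to C2. N9 carries a fluorophenyl group. In the propanal proline enamine, C8 carries a methyl group and is double-bonded to C6, and C6 is bonded to the ring nitrogen N3. The ring carbon next to N3 holds the carboxylic acid, with C1 as its carbon and O7 bearing H7. Between the two sides, C2-C8 forms, N9-H7 forms and H7-O7 breaks. C6-C8 drops to a single bond, N9-C2 becomes single and N3-C6 becomes double. The product is drawn with a positive charge on N3 and a negative charge on O7.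

The change drawn is an addition of a proline enamine to an imine.

The forecaster reasoned that two partners this large should attract each other strongly on approach. It reasoned that this attraction should offset most of the climb from the bound pair. The saddle point should therefore lie above the separated molecules by what remains of that climb.

The forecaster reasoned that trading the carbon-nitrogen and carbon-carbon pi bonds for a new carbon-carbon single bond and a nitrogen-hydrogen bond should pay strongly. It expected a significant penalty for the iminium and carboxylate charges of the product in the gas phase. It judged that their close approach should relieve only part of that penalty. The lost conjugation of enamine and imine should detract slightly. The forecaster concluded that the step should stay downhill on balance.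

Numbers mean gas-phase electronic energy, counted from the separated molecules, save where noted. Coordinates and energies were taken from the neural network potential OrbMol v2. For this step the computation yields a barrier that comes to 6.3 kcal/mol in electronic energy above the separate molecules. The blind forecast of 4.0 kcal/mol for the barrier in electronic energy above the separate molecules lies 2.3 kcal/mol under the calculated value. The barrier is that of a single starting conformer.

The next kind of energy is free energy. The treatment after Grimme gives each vibration an entropy between that of a harmonic oscillator and that of a free rotor, closer to the rotor the softer the vibration, while zero-point energy and enthalpy stay harmonic. On the scale of free energy (298 K and 1 atm, Grimme's treatment of low modes), the barrier counted from the separated molecules stands 18.5 kcal/mol above its value in electronic energy. The step then carries a barrier that comes to 24.8 kcal/mol in free energy above the separate molecules.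

The count can also begin elsewhere. Counting from the two partners' complex instead of the separated molecules adds 14.1 kcal/mol to the electronic barrier. That count gives a barrier that comes to 20.4 kcal/mol in electronic energy above the complex of the two partners. In free energy the same count gives a barrier that comes to 23.0 kcal/mol in free energy above the partners' complex.

What remains is where the step leads. The two sides show a -9.4 kcal/mol reaction energy in electronic energy between the separated, relaxed molecules of both sides. The blind forecast of -13.0 kcal/mol for the reaction energy in electronic energy between the separate, relaxed molecules of the two sides lies 3.6 kcal/mol under the calculated value. This reaction has a 4.7 kcal/mol reaction energy in electronic energy from the first minimum to the last (from the complex, not from the isolated molecules). The potential approximates ωB97M-V in def2-TZVPD. The energy of the saddle point was lowered by three tenths of a kcal/mol, to match DFT on like steps. Zero-point energy is left out of the electronic energies, while a hydrogen moves in this step.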